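Student: How high is the barrier for closing this ring, and how much does the number change from one level of theory to another?

Tutor: Let us start with the drawing, `CCc1ccc[c:4]([N:5]=[N+:7]=[N-:1])[n:8]1>>CCc1ccc[c:4]2[n:5][n:7][n:1][n:8]12`. The six-membered ring on the left holds one nitrogen, N8. Both of its neighbours in the ring are substituted carbons: one bears an ethyl group, and the other, C4, bears the azide chain N5, N7, N1. The end atom of that chain, N1, carries the formal negative charge, and N7 carries the formal positive charge. On the right, N1 is bonded to N8, and N8-N1 is the new bond. The product as drawn has a five-membered ring, made of four nitrogens and one carbon, fused to the six-membered ring. The formal charges of the left side are gone, and the ethyl group stays on its carbon.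

The step drawn here, read from left to right, is an azide-tetrazole ring closure.

Your question has several parts. What height does the step have at the level where its structures were found? What do the other levels give on those structures? Which way does each shift run, and how far?

The saddle point and the minima on both sides were optimised at B3LYP-D3(BJ)/def2-SVP, and every other level here is a single point on those geometries. For the energies, the level is B3LYP-D3(BJ)/def2-SVP in the gas phase, the energies are given in electronic energy and a barrier is counted from the reactant at its lowest located minimum, unless something else is named. The calculation gives the closure a barrier of 19.5 kcal/mol in electronic energy above the reactant at its lowest located minimum at B3LYP-D3(BJ)/def2-SVP in the gas phase. Between the two ends it finds a reaction energy of -0.6 kcal/mol in electronic energy between the reactant and the product, each at its lowest located minimum at B3LYP-D3(BJ)/def2-SVP in the gas phase.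

The first single point yields a barrier of 20.1 kcal/mol in electronic energy above the reactant at its lowest located minimum at M06-2X/6-31G(d)//B3LYP-D3(BJ)/def2-SVP in the gas phase. For the two ends, it has a reaction energy of -7.2 kcal/mol in electronic energy between the reactant and the product, each at its lowest located minimum at M06-2X/6-31G(d)//B3LYP-D3(BJ)/def2-SVP in the gas phase. What is the shift? Going from B3LYP-D3(BJ)/def2-SVP to M06-2X/6-31G(d)//B3LYP-D3(BJ)/def2-SVP, in electronic energy in the gas phase, moves the barrier, counted from the reactant at its lowest located minimum, by 0.6 kcal/mol: the two values count as about the same.

A further single point places the saddle point at a barrier of 21.5 kcal/mol in electronic energy above the reactant at its lowest located minimum at M06-2X/6-311+G(d,p)//B3LYP-D3(BJ)/def2-SVP in the gas phase. The two ends are separated by a reaction energy of -4.5 kcal/mol in electronic energy between the reactant and the product, each at its lowest located minimum at M06-2X/6-311+G(d,p)//B3LYP-D3(BJ)/def2-SVP in the gas phase. And the shift? Going from B3LYP-D3(BJ)/def2-SVP to M06-2X/6-311+G(d,p)//B3LYP-D3(BJ)/def2-SVP, in electronic energy in the gas phase, raises the barrier, counted from the reactant at its lowest located minimum, by 2.0 kcal/mol.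

The last single point yields a barrier of 20.9 kcal/mol in electronic energy above the reactant at its lowest located minimum at ωB97X-D/def2-SVP//B3LYP-D3(BJ)/def2-SVP in the gas phase. For the two ends, the calculation has a reaction energy of -4.8 kcal/mol in electronic energy between the reactant and the product, each at its lowest located minimum at ωB97X-D/def2-SVP//B3LYP-D3(BJ)/def2-SVP in the gas phase. One question remains, the shift for this level. Going from B3LYP-D3(BJ)/def2-SVP to ωB97X-D/def2-SVP//B3LYP-D3(BJ)/def2-SVP, in electronic energy in the gas phase, raises the barrier, counted from the reactant at its lowest located minimum, by 1.4 kcal/mol.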